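`Fc1cccc([C:2]([CH:1]=[C:3]=[O:5])=[O:10])c1.[CH:8]#[CH:7]>>Fc1cccc(-[c:2]2[cH:1][c:3](=[O:5])[cH:7][cH:8][o:10]2)c1`

`CC(=O)OC[C:2](=[O:10])[CH:1]=[C:3]=[O:5].[CH:8]#[CH:7]>>CC(=O)OC[c:2]1[o:10][cH:8][cH:7][c:3](=[O:5])[cH:1]1`

The two reactions drawn here belong to one class: read from left to right, each is a [4+2] cycloaddition of an alpha-oxoketene with an alkyne to a 4H-pyran-4-one.

Both reactions keep the same reacting core. O10 is double-bonded to C2, C2 is joined to C1, and C1 is double-bonded to C3, which is double-bonded to O5, the ketene oxygen. The partner is also the same: acetylene, with C7 triple-bonded to C8 and one hydrogen on each carbon. Two bonds form, O10-C8 and C3-C7, and no bond breaks. C2-C1 rises to a double bond, O10-C2 and C1-C3 each drop to a single bond, and C8-C7 drops to a double bond.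

The one change is the group on C2. In the 3-fluorophenyl member, C2 carries a benzene ring with fluorine meta to the point of attachment. In the acetoxymethyl member, C2 carries a methylene, and that methylene carries the oxygen of an acetate ester. C2 is neither end of a new bond; it stands next to O10, which is one end of O10-C8.

Each product is a six-membered ring of five carbons and one oxygen. In both products, O5 stays on C3 as a ketone, hydrogens stand on C1, C7 and C8, and the varied group stays on C2.

Two barriers that lie 1.0 kcal/mol or less apart count as too close to call; the barriers are told in electronic energy, all of them at B3LYP-D3(BJ)/def2-SVP; both media are asked on one set of geometries, optimised in the gas phase; for either member a barrier is the height above the separated molecules. The 3-fluorophenyl member's barrier stands at 14.6 kcal/mol and the acetoxymethyl member's at 15.9 kcal/mol in the gas phase, a gap of 1.3 kcal/mol with the 3-fluorophenyl member as the lower. In a conductor-like polarizable continuum model of toluene one finds a barrier of 16.3 kcal/mol for the 3-fluorophenyl member and of 17.3 kcal/mol for the acetoxymethyl member; the gap, 1.0 kcal/mol, is too close to call. The barriers move by +1.7 kcal/mol for the 3-fluorophenyl member and by +1.4 kcal/mol for the acetoxymethyl member between the gas phase and the conductor-like model of toluene: the gap (the acetoxymethyl member's barrier less the 3-fluorophenyl member's) goes from +1.3 kcal/mol to +1.0 kcal/mol and so moves by 0.3 kcal/mol. For the 299 pairs counted in this class, which 216 reactions make up, the median size of a barrier's move is 1.4 kcal/mol, that of a gap's move 0.2 kcal/mol; 0.4 kcal/mol or less holds for eight of ten gaps; where the gap is called in the gas phase, in 196 pairs, the order holds in the conductor-like model of toluene in 181, turns in none and is too close to call in 15; the count holds this pair too. As for a further pair of this class, the gap in the gas phase stands for the gap in the conductor-like model of toluene, give or take 0.4 kcal/mol in eight cases of ten; a barrier by itself moves by 1.4 kcal/mol in the median, at least twice as far as a gap (0.2 kcal/mol); the 0.4 kcal/mol comes from the spread of the gaps' moves and holds nothing of the error of the continuum model. Here the gap moves by 0.3 kcal/mol and so lies within the 0.4 kcal/mol that eight of ten keep; and the order that is called in the gas phase cannot be called in the conductor-like model of toluene.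

How often such an estimate holds was counted on some computed cases of the class; for further cases it may hold less often.

On the same geometries the more reliable ωB97M-V/def2-TZVP gives gas-phase barriers of 22.5 kcal/mol for the 3-fluorophenyl member and 22.5 kcal/mol for the acetoxymethyl member. By those values the two barriers are too close to rank.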